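`C/[N:2]=[CH:1]/[CH:8]=[C:4](/c1cccc([N+](=O)[O-])c1)[O:6][C:9](C)=O`

The bonds to make and break, N2-C9 and O6-C9, stand in this reaction: `C/[N:2]=[CH:1]/[CH:8]=[C:4](/c1cccc([N+](=O)[O-])c1)[O:6][C:9](C)=O>>C[N:2](/[CH:1]=[CH:8]\[C:4](c1cccc([N+](=O)[O-])c1)=[O:6])[C:9](C)=O`. The step drawn here, read from left to right, is a 1,5-shift of an acyl group from oxygen to nitrogen.

The reactant is an enol acetate whose other end is an imine. N2 carries a methyl group and is double-bonded to C1, a carbon with one hydrogen on it. C1 is joined by a single bond to C8, which also has one hydrogen, and C8 is double-bonded to C4. C4 has no hydrogen: it bears O6 and a benzene ring with a nitro group in the meta position. O6 is single-bonded to C9, the carbonyl carbon of the acetyl group, and C9 carries a methyl group and its own carbonyl oxygen. N2, C1, C8, C4 and O6 make an open chain, with C9 on the oxygen end.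

On the way to the product, N2-C9 forms and O6-C9 breaks: C9 passes from O6 to N2 with its methyl group and carbonyl oxygen. N2 then has three single bonds, to its methyl group, to C1 and to C9, and is the nitrogen of an acetamide. N2-C1 drops to a single bond. C1-C8 rises to a double bond. C8-C4 drops to a single bond. C4-O6 rises to a double bond. O6 is bonded to C4 alone, and C4 is the carbonyl carbon of an aryl ketone. The product is an enamide: N2 stands on C1 and C4 on C8, at the two ends of the C1-C8 double bond.

The geometries come from B3LYP-D3(BJ)/def2-SVP and stay the same at both levels; the energies are electronic, in the gas phase; by reaction energy is meant the difference between the reactant and the product, each at its lowest located minimum. At B3LYP-D3(BJ)/def2-SVP this step's reaction energy is -12.3 kcal/mol; at ωB97M-V/def2-TZVP it is -9.7 kcal/mol, a shift of +2.6 kcal/mol. Among the 156 steps counted for this class, the same change of level shifts the reaction energy by +2.6 kcal/mol in the median, by +0.7 kcal/mol to +3.4 kcal/mol in eight of ten; among those counted, this step lies inside that span. For a further step in this class, add 2.6 kcal/mol to the value at B3LYP-D3(BJ)/def2-SVP, and the result estimates that step's reaction energy at ωB97M-V/def2-TZVP, with a margin of 1.9 kcal/mol, that span's farthest reach from its median; such a margin covers the move from one level to the other and says nothing of the error left at the second. Worked on this step, -12.3 kcal/mol plus 2.6 kcal/mol makes -9.7 kcal/mol: the value at ωB97M-V/def2-TZVP, to the tenth.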